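The two bonds that have to break in `FC(F)(F)[C:4]1=[C:6](c2ccco2)[C@H:3]2CC[C@@H:9]1[C:1]2=[O:5]>>[O+:5]#[C-:1].FC(F)(F)[C:4]1=[CH:9]CC[CH:3]=[C:6]1c1ccco1` are C3-C1 and C9-C1, and none has to form between atoms that start out unbonded. As drawn, from left to right, this step is a cheletropic loss of carbon monoxide from a cyclic ketone to a diene. The reactant is a bridged bicyclic ketone whose carbonyl carbon C1, double-bonded to O5, forms a one-atom bridge between the bridgehead carbons C3 and C9. Each bridgehead carries one hydrogen. Two methylene groups form a second bridge between C3 and C9, and the third bridge consists of C6 and C4, joined by a double bond, with C6 bonded to C3 and C4 bonded to C9. C4 bears the trifluoromethyl group, and C6 bears a furan ring through the ring carbon next to the furan oxygen. C3, C6, C4, C9 and the two methylene carbons make up a six-membered ring. With C3-C1 and C9-C1 broken, C1 and O5 leave as carbon monoxide, drawn with a triple bond between them, a negative formal charge on C1 and a positive one on O5. The other product is a cyclohexadiene. In it, C3-C6 rises to a double bond and C4-C9 rises to a double bond, while C6-C4 drops to a single bond. The four carbons C3, C6, C4 and C9 form the conjugated diene, with C3 and C9 as its termini, and the two methylene carbons link those termini. Every barrier here is an electronic energy at B3LYP-D3(BJ)/def2-SVP; the geometries are those optimised in the gas phase, and a solvent model enters by single-point energies on them; barriers are heights above the reactant at its lowest located minimum. This step's barrier is 37.4 kcal/mol in the gas phase and 37.8 kcal/mol in a conductor-like polarizable continuum model of toluene, and the shift is +0.4 kcal/mol. In the class as counted, 453 steps, the same change of medium shifts the barrier by +1.1 kcal/mol in the median, and by +0.6 kcal/mol to +1.4 kcal/mol in eight of ten; this step belongs to those counted and lies below that span. Where a further step of this class comes in, add 1.1 kcal/mol to its barrier in the gas phase to estimate the one in the conductor-like model of toluene, the margin being 0.5 kcal/mol, the span's greatest distance from the median; the margin speaks of the shift alone and leaves open whether the continuum model is right. Worked through for this step, 37.4 kcal/mol plus 1.1 kcal/mol equals 38.5 kcal/mol; the calculation in the conductor-like model of toluene gives 37.8 kcal/mol, a distance of 0.7 kcal/mol, outside the margin; had nothing been added, only 0.4 kcal/mol would lie between the two: this step is served better without the rule.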